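`C[C@H:4]1[CH:5]=[C:6](C=O)[CH2:3][C:8]1=[O:7]>>C/[CH:4]=[CH:5]/[C:6](C=O)=[CH2:3].[C-:8]#[O+:7]`

`C[C@H:4]1[CH:5]=[C:6](c2cc(F)cc(F)c2)[CH2:3][C:8]1=[O:7]>>C/[CH:4]=[CH:5]/[C:6](c1cc(F)cc(F)c1)=[CH2:3].[C-:8]#[O+:7]`

Read from left to right, both reactions drawn here are of one class: each is a cheletropic loss of carbon monoxide from a cyclic ketone to a diene.

The skeleton and the set of bond changes are common to the formyl member and the 3,5-difluorophenyl member. Each reactant is a five-membered ring of the carbons C3, C4, C5, C6 and C8. C8 is the carbonyl carbon, double-bonded to O7, and its ring neighbours are C3 and C4. C3 is a methylene carbon. C4 is a stereocentre that carries a methyl group and one hydrogen. C5 carries one hydrogen and is double-bonded to C6. In both members, C4-C8 and C3-C8 break, and these are the two bonds that tie C8 to the ring. C8 and O7 leave as carbon monoxide, and C8-O7 rises to a triple bond. In the remaining carbon chain, C4-C5 rises to a double bond, C6-C3 rises to a double bond and C5-C6 drops to a single bond. The one group that is changed stands on C6: a formyl group in the formyl member, a 3,5-difluorophenyl group in the 3,5-difluorophenyl member. C6 belongs to neither breaking bond. It is bonded directly to C3, an atom that loses its bond to C8, and it stands two bonds from C4 by way of C5. The products of each reaction are carbon monoxide and an open-chain diene that has a methylene end at C3, the changed group on C6 and the methyl group on C4.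

Which barrier is the lower is said only for gaps over 1.0 kcal/mol; the geometries come from B3LYP-D3(BJ)/def2-SVP for both levels; either member's barrier starts from the reactant at its lowest located minimum; electronic energy and the gas phase apply to every barrier here.

The barriers at M06-2X/def2-TZVP are 50.3 kcal/mol for the formyl member and 52.4 kcal/mol for the 3,5-difluorophenyl member; between the two lies a gap of 2.1 kcal/mol, the formyl member being the lower.

At ωB97M-V/def2-TZVP one finds a barrier of 52.9 kcal/mol for the formyl member and of 54.6 kcal/mol for the 3,5-difluorophenyl member; the gap is 1.7 kcal/mol, and the lower barrier is the formyl member's.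

Going from M06-2X/def2-TZVP to ωB97M-V/def2-TZVP, the barrier of the formyl member moves by +2.6 kcal/mol, that of the 3,5-difluorophenyl member by +2.2 kcal/mol; taken as the 3,5-difluorophenyl member's barrier less the formyl member's, the gap is +2.1 kcal/mol at M06-2X/def2-TZVP and +1.7 kcal/mol at ωB97M-V/def2-TZVP, a move of 0.4 kcal/mol.

For the 320 pairs counted in this class, which 264 reactions make up, a barrier's move has a median size of 2.4 kcal/mol, a gap's move one of 0.2 kcal/mol, and eight of ten gaps move by no more than 0.4 kcal/mol; 144 of the pairs have a gap that is called at M06-2X/def2-TZVP: at ωB97M-V/def2-TZVP the order is kept in 123 of these, turned round in none and too close to call in 21; the count takes in this pair too.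

When a further pair of the class is taken up, the gap at M06-2X/def2-TZVP carries over to ωB97M-V/def2-TZVP as it is, within 0.4 kcal/mol in eight cases of ten; a barrier by itself moves by 2.4 kcal/mol in the median, at least twice as far as a gap (0.2 kcal/mol); these numbers leave aside how near either level comes to the truth.

This pair's gap moves by 0.4 kcal/mol, within the allowance of 0.4 kcal/mol; the formyl member has the lower barrier at M06-2X/def2-TZVP and at ωB97M-V/def2-TZVP alike: the order holds.

How often such an estimate holds was counted on some computed cases of the class; for further cases it may hold less often.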